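`CC(=O)c1ccc([C:4](=[O:5])[CH:7]=[C:6]=[O:2])cc1.[CH:3]#[CH:8]>>CC(=O)c1ccc(-[c:4]2[o:5][cH:3][cH:8][c:6](=[O:2])[cH:7]2)cc1`

`CC(=O)OC[C:4](=[O:5])[CH:7]=[C:6]=[O:2].[CH:3]#[CH:8]>>CC(=O)OC[c:4]1[o:5][cH:3][cH:8][c:6](=[O:2])[cH:7]1`

The pair shown is made of two reactions of a single class: each time, from left to right as drawn, a [4+2] cycloaddition of an alpha-oxoketene with an alkyne to a 4H-pyran-4-one.

The 4-acetylphenyl member and the acetoxymethyl member share one reacting chain and one partner. On the left-hand side of each stand two molecules: an alpha-oxoketene, in which the ketone carbon C4 carries O5 and is joined through C7 to the ketene carbon C6, which carries O2; and the alkyne, whose two carbons are C3 and C8. On the right-hand side of each stands one molecule, built around a six-membered ring with one oxygen atom in it. The ring runs O5, C3, C8, C6, C7, C4 and back to O5, and O2 remains on C6 as a carbonyl oxygen outside the ring.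

Two bonds are new on the right-hand side: O5-C3 forms, and C6-C8 forms. No pair of bonded atoms is parted. O5-C4 drops to a single bond, C7-C6 drops to a single bond, C3-C8 drops from a triple to a double bond, and C4-C7 rises to a double bond.

The one group that is changed sits on C4 on both sides of each reaction: on an atom whose bonds change, and next to O5 and C7. In the 4-acetylphenyl member, C4 bears a benzene ring through one of its ring carbons, and the acetyl group stands at the opposite ring position, further off. In the acetoxymethyl member, C4 bears a methylene carbon, and the acetate ester is joined to that carbon through its oxygen, further off.

Which member has the lower, that is the more negative, reaction energy is said only for differences above 1.0 kcal/mol; a reaction energy is, for both members, the difference between the separate, relaxed molecules of the two sides, left-hand side subtracted from right-hand side; the four numbers rest on the structures optimised at B3LYP-D3(BJ)/def2-SVP, on which the harmonic frequencies are computed at the same level; the four reaction energies are computed at B3LYP-D3(BJ)/def2-SVP for the gas phase; the conditions behind a free energy are an ideal gas at 1 atm for each molecule, and 298.15 K; a product that is one molecule has less free motion than the two reactants had, and only the free energy counts that loss of entropy.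

In electronic energy the reaction energy of the 4-acetylphenyl member is -64.5 kcal/mol and that of the acetoxymethyl member -61.4 kcal/mol, so that the 4-acetylphenyl member lies 3.1 kcal/mol lower.

Taken in free energy, the reaction energy is -47.1 kcal/mol in the 4-acetylphenyl member's case and -44.1 kcal/mol in the acetoxymethyl member's: the 4-acetylphenyl member is lower in reaction energy by 3.0 kcal/mol.

The acetoxymethyl member's reaction energy less the 4-acetylphenyl member's equals the energy of an exchange on paper, in which the acetoxymethyl member's reaction runs forwards and the 4-acetylphenyl member's backwards.

Between electronic energy and free energy the shifts in reaction energy are +17.4 kcal/mol for the 4-acetylphenyl member, +17.3 kcal/mol for the acetoxymethyl member: the difference goes from +3.1 kcal/mol to +3.0 kcal/mol, a change of 0.1 kcal/mol.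

From 231 reactions of this class 335 pairs were formed and counted: a reaction energy shifts by 18.8 kcal/mol in the median, a difference by 0.5 kcal/mol (sizes only); eight in ten differences change by 1.1 kcal/mol at most; of 218 pairs with a lower member in electronic energy, that member is still the lower in free energy in 202, the other one in none, and the call is too close in 16; the pairs counted for the class include this pair.

On a further pair from this class, the difference in free energy can be put equal to the one in electronic energy, a rule that is off by 1.1 kcal/mol or less eight times out of ten; the lower member stays the lower in 202 of 218 pairs that can be ranked; a difference changes by 0.5 kcal/mol in the median, a reaction energy on its own shifts by 18.8 kcal/mol: at least twice as much; the counts compare one setting with the other and give no verdict on the harmonic treatment.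

Carried over unchanged, this pair's difference would be off by 0.1 kcal/mol, within the 1.1 kcal/mol allowed; the 4-acetylphenyl member stays the lower member, in electronic energy and in free energy.

How often such an estimate holds was counted on some computed cases of the class; for further cases it may hold less often.

On the same geometries the more reliable ωB97M-V/def2-TZVP gives electronic reaction energies of -57.1 kcal/mol for the 4-acetylphenyl member and -56.4 kcal/mol for the acetoxymethyl member. By those values the two reaction energies are too close to rank. In free energy, by the same corrections as above, they become -39.7 kcal/mol for the 4-acetylphenyl member and -39.1 kcal/mol for the acetoxymethyl member, so there the two reaction energies are too close to rank.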